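A: Start with `C[c:1]1[n:7]o[c:5](N)[c:4]1C`. It is a five-membered ring holding one oxygen and the nitrogen N7 side by side. C1 carries a methyl group and is joined to N7. C4 carries the other methyl group. C5 carries the amino group and is flanked by the ring oxygen and C4.

B: And where does it go?

A: Across the ring. C5-N7 forms, and that new bond splits the ring into two fused small rings that share it. Written out for path 1: `C[c:1]1[n:7]o[c:5](N)[c:4]1C>>C[C:1]1=[C:4](C)[C@@:5]2(N)O[N:7]12`.

B: What does the fork consist of, if the bonds are the same?

A: The same list of bonds changes on both paths. There is no real fork: the two paths are one and the same reaction, and the configuration drawn at C5 is arbitrary. In the product C5 has four different neighbours: the amino group, the oxygen, N7 and C4. Path 1 ends at `CC1=C(C)[C@@]2(N)ON12`, path 2 at `CC1=C(C)[C@]2(N)ON12`. As drawn, the two products are mirror images of one another. The reaction gives both enantiomers, and any gap between the two paths' numbers comes only from the shapes of the structures computed, not from the hand drawn.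

B: What would one say about the two barriers from the drawings alone?

A: The forecaster reasoned that the starting ring is flat and achiral, with its substituents in the ring plane. It reasoned that N7 could reach C5 from either side of that plane, and that the two transition structures should be reflections of each other. Mirror images should have identical energies where nothing chiral is present. The forecaster thought that whatever the amino group and the methyl groups do to the barrier should apply equally to both paths.

B: Then the energies. Under which convention?

A: One statement covers it: what follows is electronic energy at ωB97M-V/def2-TZVP on geometries from B3LYP-D3(BJ)/def2-SVP in the gas phase wherever nothing else is named, with each barrier counted from the minimum at the reactant end of the path.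

B: Now the barriers themselves.

A: The blind forecast that the two barriers would come out about the same holds: the barrier in electronic energy above the minimum at the reactant end of the path at ωB97M-V/def2-TZVP//B3LYP-D3(BJ)/def2-SVP in the gas phase on path 1, 76.2 kcal/mol, and that on path 2, 76.2 kcal/mol, are about the same.

B: How wide is the gap between them?

A: In the calculation the barrier in electronic energy above the minimum at the reactant end of the path at ωB97M-V/def2-TZVP//B3LYP-D3(BJ)/def2-SVP in the gas phase of path 2 and that of path 1 lie 0.0 kcal/mol apart, which counts as about the same.

B: Does the geometry's own level tell the two paths apart?

A: Path 1 has a 79.3 kcal/mol barrier in electronic energy above the minimum at the reactant end of the path at B3LYP-D3(BJ)/def2-SVP in the gas phase on path 1. Path 2 has a 79.3 kcal/mol barrier in electronic energy above the minimum at the reactant end of the path at B3LYP-D3(BJ)/def2-SVP in the gas phase on path 2.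

B: What about the product side?

A: For the two bicyclic products, the reaction energy in electronic energy between the minima at the two ends of the path at ωB97M-V/def2-TZVP//B3LYP-D3(BJ)/def2-SVP in the gas phase on path 1, 63.8 kcal/mol, and that on path 2, 63.8 kcal/mol, are about the same.

B: Then the saddle points. Before any talk of how far a bond has come, what is meant by bond order?

A: Here bond orders are Wiberg bond orders in the IAO basis, at B3LYP-D3(BJ)/def2-SVP.

B: Where along the path do they lie?

A: By that measure, the transition state is central in both paths.

B: And the new bond at that point?

A: For the closing contact, the two paths are about the same in the C5-N7 distance and the share of its change in bond order that C5-N7 has made, all at the transition state.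

B: So what is the verdict on the two paths?

A: On the barriers, path 2 and path 1 come out about the same, and there is no winner to name, since they are the same reaction.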